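Look at the groups on and next to the reacting atoms in `C[SiH:9](C)[C:1](C1OCCO1)=[O:2]>>C[SiH:9](C)[O:2][C:1]C1OCCO1`. As drawn, from left to right, this step is a 1,2-shift of silicon from carbon to oxygen in an acylsilane. What sits on Si9? Two methyl groups and one hydrogen, and its fourth bond runs to C1. And what does C1 carry? It is a carbonyl carbon, with a double bond to O2, the bond to silicon and a bond to a ring carbon. You can count that ring yourself: five members, three carbons and two oxygens, with the attached carbon standing between the two oxygens. O2 bears nothing else in the reactant. Which bonds change, then? Si9-C1 breaks, Si9-O2 forms, and C1-O2 drops to a single bond. What is new in the product `C[SiH:9](C)[O:2][C:1]C1OCCO1`? O2 now bridges Si9 and C1, and C1 bears two bonds, one to O2 and one to the ring carbon, with no hydrogen on it: a carbene carbon as drawn. The two barriers told here count from the reactant at its lowest located minimum; in this class one molecule passes through the saddle point; all at B3LYP-D3(BJ)/def2-SVP in the gas phase, the geometries and harmonic frequencies too. No vibration is ever at rest; what all of them keep at absolute zero is the zero-point energy, and its change enters the barrier. This step's barrier goes from 40.7 kcal/mol in electronic energy to 39.6 kcal/mol with zero-point energy: by -1.1 kcal/mol. In the 86 steps counted for this class the median correction is -0.8 kcal/mol, four in five from -1.1 kcal/mol to -0.4 kcal/mol; this step's correction lies at the lower end of that range. To estimate a further step of this class, take 0.8 kcal/mol off its electronic barrier and expect to be within 0.4 kcal/mol, as for at least four in five counted steps. Applied here the rule yields 39.9 kcal/mol, the calculation 39.6 kcal/mol; that leaves 0.3 kcal/mol, which is inside the margin. This step's electronic barrier is better taken from ωB97M-V/def2-TZVP, which on the same geometries gives 33.2 kcal/mol.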